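`CO[B:8](OC)[CH2:1][CH:4]=[CH2:6].CC[CH:3]=[O:2]`

How do I read this step from its structures, atom by atom?

Start with the ring of atoms in which the bonds change, six of them at the transition state, in a boat shape: B8, C1, C4, C6, C3 and O2, each carrying its label in the reaction `CO[B:8](OC)[CH2:1][CH:4]=[CH2:6].CC[CH:3]=[O:2]>>CC[C@H:3]([CH2:6][CH:4]=[CH2:1])[O:2][B:8](OC)OC`.

The step drawn here, read from left to right, is an allylboration of an aldehyde.

Take the left side, which holds two molecules. The boron compound `[CH2:6]=[CH:4][CH2:1][B:8](OC)OC` is dimethyl allylboronate: B8 carries two methoxy groups and the three-carbon allyl chain, joined through its methylene carbon C1, and the chain ends in the double bond between C4 and the terminal methylene carbon C6. Its partner `CC[CH:3]=[O:2]` is propanal, whose aldehyde carbon C3 bears an ethyl group and is doubly bonded to O2.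

The right side holds one molecule, the borate ester `[CH2:1]=[CH:4][CH2:6][C@@H:3](CC)[O:2][B:8](OC)OC`. Two bonds are new there. C6-C3 forms between the end of the allyl chain and the aldehyde carbon, and B8-O2 forms between boron and the aldehyde oxygen. One bond is gone: C1-B8 breaks, and the chain leaves boron. Within the chain, C6-C4 drops to a single bond and C4-C1 rises to a double bond, which places the new double bond at the end of the chain that once held boron. O2-C3 drops to a single bond. C3 is drawn as a stereocentre in the product, and boron now carries three oxygen atoms.

Everything here is at B3LYP-D3(BJ)/def2-SVP in the gas phase, the geometries and harmonic frequencies too; throughout this class two molecules become one; both reaction energies are taken between the separate, relaxed molecules of the two sides, the reactant side's energy being taken off the product side's. This step's reaction energy: -44.4 kcal/mol in electronic energy, -40.5 kcal/mol with zero-point energy; the correction is +3.9 kcal/mol. Every vibration keeps some energy even at absolute zero, its zero-point energy; where two molecules join, part of their translation and rotation turns into new vibrations, which add to the product side's zero-point energy. Whatever the class, over 22,029 computed steps in which two molecules become one, the largest with 28 non-hydrogen atoms, +4.5 kcal/mol is the median correction, and from +3.4 kcal/mol to +5.6 kcal/mol lie four in five; where no class is known, add 4.5 kcal/mol to the electronic reaction energy and keep a margin of 1.1 kcal/mol. That margin comes from the classes counted, most of them cycloadditions, and holds less often outside them. Counting this class alone, 98 steps give a median correction of +4.0 kcal/mol, four in five between +3.3 kcal/mol and +4.6 kcal/mol; this step's own correction lies inside that range. For a further step of the class: add 4.0 kcal/mol to its electronic reaction energy to obtain the one with zero-point energy; margin 0.7 kcal/mol, that range's farthest reach from its median; the two margins come from how far the corrections scatter; the error of the level itself is in neither. On this step, by the count of molecules alone, -44.4 kcal/mol plus 4.5 kcal/mol gives -39.9 kcal/mol, 0.6 kcal/mol from the computed -40.5 kcal/mol: inside the count's margin of 1.1 kcal/mol. Worked with the class's median, -44.4 kcal/mol plus 4.0 kcal/mol comes to -40.4 kcal/mol, 0.1 kcal/mol from the computed -40.5 kcal/mol, inside the class's margin of 0.7 kcal/mol; the nearer estimate is the class's.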